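Start with the drawn reactant, `C#[C:8][CH:2](O)[CH:4](C)C`. C2 carries a hydroxyl group, a hydrogen and the ethynyl group, which is attached through C8. Its neighbour C4 carries two methyl groups and the hydrogen H4. The products are `C[C:4](C)=[CH:2]O` and `C#[CH:8]`. So C2-C8 breaks, C4-H4 breaks and C8-H4 forms. The bond C2-C4 rises to a double bond. The four reacting atoms C2, C4, H4 and C8 make up a ring of four atoms at the transition state.

What would one expect from the structures alone? The forecaster reasoned that four-centre eliminations with a carbon leaving group should be very costly. It reasoned that the hydroxyl group on C2 could steady positive charge building up there, that the ethynyl group should leave fairly readily as a carbanion-like fragment, and that the tertiary C4 would give a more substituted double bond. The forecaster concluded that the barrier should sit toward the bottom of the usual range for such eliminations. For the geometry, the forecaster pictured an ion-pair-like transition state. It expected C2-C8 to be strongly stretched with the help of the oxygen lone pair. The forecaster thought that the acetylide-like fragment would be a strong base, so that C4-H4 should be only moderately elongated. Of the two breaking bonds, C2-C8 was expected to be the further advanced.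

The saddle point and the energies are the RGD1 data set's: electronic energies at B3LYP-D3/TZVP in the gas phase, each side as the set optimised it, each molecule on its own. The set assigned the saddle point to this reaction with a trained classifier and reports no path followed from it at a DFT level. Bond orders (Wiberg, IAO basis) and IAO charges are ours, at B3LYP-D3(BJ)/def2-SVP on the set's geometries.

How long are the three bonds in the four-membered ring? The optimised saddle point has 1.85 Å for C8-H4 and 1.23 Å for C4-H4 and 2.63 Å for C2-C8 at the transition state. For the carbon-carbon distance, the forecast of 2.40 Å for C2-C8 came out 0.23 Å too short. Turning to the hydrogen's old bond: the forecast of 1.30 Å for C4-H4 came out 0.07 Å too long, which counts as a hit.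

How far has each bond come? In bond-order terms, C2-C8 has made 88% of its change in bond order, and C4-H4 has made 42% of its change in bond order. The new bond to the ethynyl carbon is a different matter: C8-H4 has made 12% of its change in bond order. The blind forecast that C2-C8 would be further along than C4-H4 at the transition state holds: at the transition state, C4-H4 is less advanced than C2-C8. Over the whole ring, the three forming and breaking bonds have made 47% of their change in bond order on average at the transition state, and this is a central transition state. Between the two carbons of the coming alkene the calculation finds a C2-C4 bond order of 1.24 at the transition state.

How high is the climb? The energies show a barrier of 86.4 kcal/mol above the reactant. As to that height, the blind forecast of 88.0 kcal/mol for the barrier came out 1.6 kcal/mol too high, which counts as a hit. Comparing the two sides yields a reaction energy that comes to 20.9 kcal/mol. For the way back, adding acetylene to the enol faces a 65.5 kcal/mol reverse barrier above the separate products.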